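One bond has to be made and one broken in `c1coc(C2CC[C:2](=[O+:6][O-:1])[CH2:8]C2)c1>>c1coc([C@H]2CC[C:2]([O:6][OH:1])=[CH:8]C2)c1`: H8-O1 forms and H8-C8 breaks. The step drawn here, read from left to right, is a 1,4-shift of a hydrogen from the syn alkyl group of a carbonyl oxide to its end oxygen. The reactant is built on a six-membered carbon ring. C2 is one of its atoms and carries a double bond to O6, and O6 is bonded to O1. O6 bears a formal positive charge and O1 a formal negative charge; this unit on C2 is the carbonyl oxide, with O1 as its end oxygen. C8 is a ring methylene carbon bonded to C2, and H8 is one of its two hydrogens. The ring carbon opposite C2 bears a furan ring, attached through a furan carbon next to the furan oxygen. C2-O6 drops to a single bond, and C8-C2 rises to a double bond. The product has no formal charges: a hydroperoxide group, with the former H8 on O1 at its end, stands on C2 of a new ring alkene, and C8 bears one hydrogen. Both barriers count from the reactant at its lowest located minimum, at B3LYP-D3(BJ)/def2-SVP, with geometries and harmonic frequencies of that level, as an ideal gas at 298.15 K and 1 atm; in this class one molecule passes through the saddle point. Three terms lead from the electronic barrier to the free energy of activation: zero-point energy, thermal enthalpy, and minus the temperature times the entropy, each as a change. The electronic barrier of this step, 15.7 kcal/mol, becomes 13.5 kcal/mol in free energy: the correction amounts to -2.2 kcal/mol. Counted over 63 of the class's steps, the correction has a median of -2.4 kcal/mol; the middle four fifths reach from -3.4 kcal/mol to -2.0 kcal/mol; the step told here lies inside that range. Take 2.4 kcal/mol off a further step's electronic barrier to estimate its barrier in free energy; of the class's counted steps at least four in five lay within the margin, 1.0 kcal/mol. 15.7 kcal/mol less 2.4 kcal/mol leaves 13.3 kcal/mol; computed: 13.5 kcal/mol; the gap, 0.2 kcal/mol, lies inside the margin.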